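Start with the atoms that will react. In `C/[N+:1]([O-:4])=[CH:3]/C1CC1`, N1 carries a methyl group and O4, and C3 carries one hydrogen and a cyclopropyl ring. In `C[C:9](CC#N)=[CH2:8]`, C9 carries a methyl group and a methylene bearing the cyano group, while C8 is a bare methylene end. The step as drawn is `C/[N+:1]([O-:4])=[CH:3]/C1CC1.C[C:9](CC#N)=[CH2:8]>>C[N:1]1[O:4][C@:9](C)(CC#N)[CH2:8][C@H:3]1C1CC1`.

As drawn, from left to right, this step is a 1,3-dipolar cycloaddition of a nitrone to an alkene.

What must change? C3-C8 forms and O4-C9 forms. C3-N1 drops to a single bond, and C8-C9 drops to a single bond. The product `C[N:1]1[O:4][C@:9](C)(CC#N)[CH2:8][C@H:3]1C1CC1` holds a five-membered ring. The saddle point between the two ends has the exo shape, with the methyl group on C9 as the reference group. This leaves three questions open. How high is the barrier? From which starting point is it counted? What happens to the number when the same geometries are treated at other levels?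

Take the height. For the count used throughout, here the level is ωB97M-V/def2-TZVP//B3LYP-D3(BJ)/def2-SVP in the gas phase, energies are told in electronic energy and a barrier is measured from the separated molecules, save where something else is named. The calculation finds an 11.9 kcal/mol barrier at ωB97M-V/def2-TZVP//B3LYP-D3(BJ)/def2-SVP in the gas phase, in electronic energy, above the separated molecules.

Now the starting point. The climb to the same saddle point also comes out as a 21.7 kcal/mol barrier at ωB97M-V/def2-TZVP//B3LYP-D3(BJ)/def2-SVP in the gas phase, in electronic energy, above the complex of the two partners. How far apart do the two zeros lie on the level that supplied the geometries? Counted from the complex of the two partners the barrier in electronic energy at B3LYP-D3(BJ)/def2-SVP in the gas phase is 12.3 kcal/mol higher than counted from the separated molecules. One caution: in a basis of this size each partner borrows the other's basis functions once the two are close, which lowers the complex and the transition state by a few kcal/mol against the separated molecules (basis-set superposition).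

Next comes the level of theory. Here the structures stay as they are, and only the method that assigns their energies is exchanged. What does each method give for the saddle point? On the geometries optimised at B3LYP-D3(BJ)/def2-SVP, the saddle point's and those of the minima on both sides, the barrier in electronic energy above the separated molecules in the gas phase comes to 6.2 kcal/mol at B3LYP-D3(BJ)/def2-SVP, 13.6 kcal/mol at M06-2X/def2-TZVP, 11.9 kcal/mol at ωB97X-D/6-311+G(d,p) and 11.9 kcal/mol at ωB97M-V/def2-TZVP.

How large is each shift against the level of the geometries? For the first of the two methods with a shift to report, from B3LYP-D3(BJ)/def2-SVP to M06-2X/def2-TZVP//B3LYP-D3(BJ)/def2-SVP the barrier, counted from the separated molecules, rises by 7.4 kcal/mol; both barriers are in electronic energy in the gas phase. For the second, from B3LYP-D3(BJ)/def2-SVP to ωB97X-D/6-311+G(d,p)//B3LYP-D3(BJ)/def2-SVP the barrier, counted from the separated molecules, rises by 5.7 kcal/mol; both barriers are in electronic energy in the gas phase.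

One question remains: where does the step lead once the ring has closed?

The path ends with a reaction energy of -23.2 kcal/mol at ωB97M-V/def2-TZVP//B3LYP-D3(BJ)/def2-SVP in the gas phase, in electronic energy, between the minima at the two ends of the path.

The level of the geometries gives a reaction energy of -16.6 kcal/mol at B3LYP-D3(BJ)/def2-SVP in the gas phase, in electronic energy, between the minima at the two ends of the path.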